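The forecaster thought at once of a shift around a ring of six atoms, with all bond changes expected in one pass through a chair.

What can be read from the drawing before any expectation is weighed? The reactant is `CO/[CH:4]=[CH:7]/[CH2:9][O:8][CH:3]=[CH2:6]` and the product is `CO[C@H:4]([CH2:6][CH:3]=[O:8])[CH:7]=[CH2:9]`. C6 and C3 make up the vinyl end, O8 is the ether oxygen, and C9, C7 and C4 make up the allyl end. C6-C4 forms. O8-C9 breaks. C3-O8 rises to a double bond, and so does C9-C7. C6-C3 drops to a single bond, and C7-C4 does likewise. The methoxy group stands on C4, the carbon that receives the new bond.

What would that methoxy group do to the climb? The forecaster reasoned that the group is conjugated with the neighbouring double bond in the reactant and would give up that conjugation in the product. It reasoned that this should put the barrier somewhat above that of an unsubstituted allyl vinyl ether. The forecaster expected the chair to cost nothing extra.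

And what would it do to the geometry? The forecaster argued that the methoxy group could support positive character on the allyl part while the ether bond stretches. It expected both partial bonds to be rather long, with the breaking bond well stretched and the forming bond still distant. The forecaster concluded that the transition state should lie midway along the path.

Now to what has to be known, item by item. Is there a proper saddle point of the pictured shape? The calculation gives a chair ring of six reacting atoms with a single imaginary frequency of 388i cm-1. How do the two bonds share that motion? In the calculation C6-C4 makes up 45% of the stretching of the two forming and breaking bonds in the imaginary mode, and O8-C9 makes up 55% of the stretching of the two forming and breaking bonds in the imaginary mode.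

How long are the two partial bonds? The calculation puts C6-C4 at 2.39 Å and O8-C9 at 2.05 Å at the transition state. For reference, it gives O8-C9 at 1.43 Å at the reactant end of the path and C6-C4 at 1.54 Å at the product end of the path.

Lengths alone do not say how far a bond has changed, and a definition is needed: by bond order is meant the Wiberg bond order in the IAO basis, by charge the IAO charge, at B3LYP-D3(BJ)/def2-SVP. The saddle point then shows a C6-C4 bond order of 0.29 at the transition state and an O8-C9 bond order of 0.34. On the scale from reactant to product, C6-C4 has covered 30% of the way to its product bond order, while O8-C9 has covered 64% of the way to its product bond order. As the calculation has it, at the transition state, O8-C9 is further along than C6-C4, and the two forming and breaking bonds have made 47% of their change in bond order on average at the transition state. The calculation assigns a synchronicity of 0.64 at the transition state. Does the path break into parts? According to the calculation, along the path the bonds change in one stage.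

Does charge build up where the forecaster looked for it? On the methoxy-bearing carbon the calculation finds a charge of 0.07 e on C4 at the reactant end of the path and then a charge of 0.13 e on C4 at the transition state. On the oxygen it finds a charge of -0.33 e on O8 at the reactant end of the path and then a charge of -0.44 e on O8 at the transition state.

Only now does the height matter, and a convention must stand in front of it: energies are given in electronic energy at ωB97M-V/def2-TZVP//B3LYP-D3(BJ)/def2-SVP in the gas phase, unless something else is named, and a barrier is counted from the minimum at the reactant end of the path. The calculation gives a 32.2 kcal/mol barrier in electronic energy above the minimum at the reactant end of the path at ωB97M-V/def2-TZVP//B3LYP-D3(BJ)/def2-SVP in the gas phase. Across the whole step it gives a reaction energy of -10.3 kcal/mol in electronic energy between the minima at the two ends of the path at ωB97M-V/def2-TZVP//B3LYP-D3(BJ)/def2-SVP in the gas phase.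

The guesses can now be held against these numbers. On the height: the blind forecast of 29.0 kcal/mol for the barrier in electronic energy above the minimum at the reactant end of the path at ωB97M-V/def2-TZVP//B3LYP-D3(BJ)/def2-SVP in the gas phase came out 3.2 kcal/mol too low. On the forming bond: the blind forecast of 2.35 Å for C6-C4 at the transition state came out 0.04 Å too short, which counts as a hit. On the breaking bond: the forecast of 1.95 Å for O8-C9 came out 0.10 Å too short, which counts as a hit. On the place of the saddle point along the path: the blind forecast that the transition state would be central holds: this is a central transition state.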